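`COC(=O)[N:3]=[N+:7]=[N-:9].CC(=O)N[C:1](C)=[CH2:6]`

Five atoms make up the ring I have to follow: N3, N7, N9, C6 and C1. The step as drawn is `COC(=O)[N:3]=[N+:7]=[N-:9].CC(=O)N[C:1](C)=[CH2:6]>>COC(=O)[N:3]1[N:7]=[N:9][CH2:6][C@@:1]1(C)NC(C)=O`. As drawn, from left to right, this step is a 1,3-dipolar cycloaddition of an azide to an alkene.

I read it atom by atom. On the left, N3 carries the methoxycarbonyl group. N3 is bonded to N7, and N7 to N9, a chain of three nitrogens. N7 has the formal plus charge and N9 the formal minus charge. On the right, C1 carries a methyl group and the nitrogen of the acetylamino group. C1 is doubly bonded to C6, and C6 is a methylene end.

Now the right side of the arrow. N3 is bonded to C1. N9 is bonded to C6. So two bonds form: N3-C1 and N9-C6. Nothing breaks as drawn. C1-C6 drops to a single bond. N3-N7 drops to a single bond. The drawn product holds a ring of five atoms. C1 ends up with four neighbours: N3, C6, the methyl carbon and the amide nitrogen. C1 is a stereocentre as drawn.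

That settles the drawing. The path is still open, and I will take its questions one at a time, each where I need it. I fix my terms now. Here the level is B3LYP-D3(BJ)/def2-SVP in the gas phase, energies are told in electronic energy and a barrier is measured from the complex of the two partners, save where something else is named. By bond order is meant the Wiberg bond order in the IAO basis.

I begin on the path with two pairs of atoms, N3 with C1 and N9 with C6. The point at 4% of the stretch of the path in which the bonds change has an electronic energy at B3LYP-D3(BJ)/def2-SVP in the gas phase of 15.2 kcal/mol above the complex of the two partners, with 2.55 Å for N3-C1 (bond order 0.05), 2.54 Å for N9-C6 (0.07).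

Where does the transition state lie? The transition state is reached at 36% of the stretch of the path in which the bonds change.

How high does that point stand? The calculation gives a barrier of 21.6 kcal/mol above the complex of the two partners, in electronic energy at B3LYP-D3(BJ)/def2-SVP in the gas phase. Beside it stands a barrier of 26.0 kcal/mol above the complex of the two partners, in electronic energy at ωB97M-V/def2-TZVP//B3LYP-D3(BJ)/def2-SVP in the gas phase.

The saddle point is where I stop and compare N3-C1 with N9-C6. How far have the two new bonds come at the transition state? At the transition state the two forming bonds stand, on average, at 32% of their change in bond order; under 40% counts as early and over 60% as late, so it is early; the per cent of the stretch measures something else, the place on the way.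

Which of the two new bonds has come further there? N9-C6 is further along than N3-C1 at the transition state.

Do the two bonds change together or one after the other? Along the path N3-C1 lags behind N9-C6.

Where along the stretch does each new bond stand at the middle of its change? N9-C6 is half changed at 43% of the stretch of the path in which the bonds change, and N3-C1 is half changed at 64% of that stretch. Along the path the bonds change in one stage.

I go back to the same two pairs, N3 with C1 and N9 with C6. The point at 96% of the stretch of the path in which the bonds change has an electronic energy at B3LYP-D3(BJ)/def2-SVP in the gas phase of 6.6 kcal/mol below the complex of the two partners, with 1.65 Å for N3-C1 (bond order 0.80), 1.48 Å for N9-C6 (0.99).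

The point at 96% of that stretch is not the path's end: its energy stands 10.5 kcal/mol above the minimum at the product end of the path. The step has a -17.1 kcal/mol reaction energy between the minima at the two ends of the path, in electronic energy at B3LYP-D3(BJ)/def2-SVP in the gas phase.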